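Look at the groups around the reacting atoms in `COC(OC)[CH2:1][CH2:4][S@+:2](C)[CH2-:8]>>C[S:2][CH3:8].COC(OC)[CH:1]=[CH2:4]`. Sulfur S2 carries a methyl group, the methylene C4 and the methylene C8, and you see a positive formal charge on S2 right beside a negative one on C8. What stands at the other end of C4? C4 is bonded to C1, a methylene carbon with H1 as one of its two hydrogens, and C1 also bears a carbon with two methoxy groups and one hydrogen. As drawn, from left to right, this step is an alpha',beta elimination of a free sulfonium ylide over five centres, the ylide carbon taking the beta hydrogen, giving an alkene and a sulfide. Which bonds change? H1-C8 forms, H1-C1 breaks and C4-S2 breaks, while C1-C4 rises to a double bond. What do you get? One product is the neutral sulfide, its S2 bearing two methyl groups, one of them C8 with H1 newly on it. The other is the alkene, with C4 now a terminal methylene and C1 bearing one hydrogen and the carbon with the two methoxy groups. Barriers from the reactant at its lowest located minimum, in electronic energy, in the gas phase, on geometries optimised at B3LYP-D3(BJ)/def2-SVP. Between B3LYP-D3(BJ)/def2-SVP and ωB97M-V/def2-TZVP this step's barrier moves by +8.8 kcal/mol: from 10.9 kcal/mol to 19.7 kcal/mol. The moves of 62 steps computed alike in its class have the median +9.0 kcal/mol; eight of ten are found in the span from +7.3 kcal/mol to +10.2 kcal/mol: this step lies inside that span. In eight of ten or more of these steps the class's median, added to the barrier at B3LYP-D3(BJ)/def2-SVP, gave the barrier at ωB97M-V/def2-TZVP to within 1.7 kcal/mol: on a next step of the class computed alike allow for that much. With nothing added this step's barriers at B3LYP-D3(BJ)/def2-SVP and at ωB97M-V/def2-TZVP lie 8.8 kcal/mol apart; the median puts the sum at 19.9 kcal/mol, a distance of 0.2 kcal/mol: within the allowance. This step is itself among the 62 steps counted.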